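What did the forecaster have to work with? Only the drawn structures, the list of bonds that change, the method and the medium. No energy, no length, no bond order. I start from the same place.

The whole step is `C/[CH:8]=[CH:4]/[CH:9]=[CH2:2].C=C[CH:3]=[O:6]>>C=C[C@@H:3]1[C@@H:8](C)[CH:4]=[CH:9][CH2:2][O:6]1`. I fix the names now: partner A is `[CH2:2]=[CH:9]/[CH:4]=[CH:8]/C`, which bears C2, C4, C8 and C9, and partner B is `C=C[CH:3]=[O:6]`, which bears C3 and O6. I read the labels. C8 carries the methyl group and is joined to C4. C4 is joined to C9, and C9 to the methylene end C2. On the other molecule, C3 is the carbonyl carbon, O6 is its oxygen, and a vinyl group hangs on C3. Two bonds form: C8-C3 forms and C2-O6 forms. C8-C4 drops to a single bond. C9-C2 drops to a single bond. C3-O6 drops to a single bond. C4-C9 rises to a double bond. The product `C=C[C@H]1OCC=C[C@@H]1C` is a ring of six atoms with one oxygen in it. At the saddle point the reacting atoms also form a ring of six atoms, and the arrangement is exo.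

Now the forecast, briefly. The forecaster reasoned that a carbonyl group is a polarized and poor partner for a plain hydrocarbon diene. It reasoned that attack of the diene terminus on the carbonyl carbon drives the event, and that the oxygen closes onto the methylene end only afterwards. The carbon-carbon contact was therefore expected to be the tighter one at the saddle point, and the carbon-oxygen contact was expected to stay open. The forecaster thought the methyl group makes its terminus the better nucleophilic end, which is probably mistaken, as such a group usually makes the far terminus, here C2, the more nucleophilic one. It also thought that the same group would stretch the new carbon-carbon contact a little. The forecaster argued that the vinyl group lowers the accepting orbital of the carbonyl, which should help somewhat. For the energy, the forecaster assumed an electronic cost typical of an unactivated carbonyl plus an entropic penalty, so the free-energy barrier should be high. With one bond pictured as well on and the other as hardly started, the forecaster judged the transition state to be central overall.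

Now the geometry. I take the carbon-carbon contact and commit to it. The optimised saddle point has C8-C3 at 2.18 Å at the transition state. On that distance, the forecast of 2.08 Å for C8-C3 is 0.10 Å shorter than the calculated value and counts as a hit. For scale, the finished bond shows C8-C3 at 1.55 Å at the product end of the path.

Next, the contact to oxygen. In the same structure I find C2-O6 at 1.89 Å at the transition state. The forecast of 2.40 Å for C2-O6 is 0.51 Å longer than the calculated value. The closed ring ends with C2-O6 at 1.41 Å at the product end of the path.

How much bonding sits in those two contacts? A convention comes in here: by bond order is meant the Wiberg bond order in the IAO basis, by charge the IAO charge. As for the two values, the bond order of C8-C3 at the transition state, 0.39, is smaller than that of C2-O6, 0.45. Measured against the product, C8-C3 has covered 41% of the way to its product bond order at the transition state, and C2-O6 has covered 46% of the way to its product bond order. The guess that the carbon-carbon contact would be the tighter one, with the carbon-oxygen bond hardly started, does not hold. For the pair, the two forming bonds have made 43% of their change in bond order on average. Concerning the place of the saddle point along the path: the blind forecast that the transition state would be central holds: the transition state is central.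

What does it cost to get there? I need a convention for energies too: what follows is free energy (low modes after Grimme, 1 M) at B3LYP-D3(BJ)/def2-SVP in the gas phase wherever nothing else is named, with each barrier counted from the separated molecules. I split the electronic cost by molecule. Bending the two into shape is uneven: the electronic distortion energy of partner B at B3LYP-D3(BJ)/def2-SVP in the gas phase, 12.5 kcal/mol, is smaller than that of partner A, 28.1 kcal/mol. Against that stands an electronic interaction energy of -17.9 kcal/mol between the two distorted partners at the transition state at B3LYP-D3(BJ)/def2-SVP in the gas phase. The calculation then arrives at a 22.8 kcal/mol barrier in electronic energy above the separated molecules at B3LYP-D3(BJ)/def2-SVP in the gas phase. Across the whole step I note a -3.2 kcal/mol reaction energy in free energy (low modes after Grimme, 1 M) between the separate, relaxed molecules of the two sides at B3LYP-D3(BJ)/def2-SVP in the gas phase. The quantity asked for comes out as a 36.3 kcal/mol barrier in free energy (low modes after Grimme, 1 M) above the separated molecules at B3LYP-D3(BJ)/def2-SVP in the gas phase. For this height, the blind forecast of 29.0 kcal/mol for the barrier in free energy (low modes after Grimme, 1 M) above the separated molecules at B3LYP-D3(BJ)/def2-SVP in the gas phase lies 7.3 kcal/mol under the calculated value.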